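We put the reaction on the board as drawn: `[H]/[N:3]=[NH+:2]/[CH-:5]N.[OH2:1]>>N[CH2:5][NH:2][NH:3][OH:1]`. Of all the atoms that take part, is it the carbanion carbon beside the amino group whose charge turns most toward negative on the way to the transition state?

A chain of carbon and two nitrogens, with an amino group on the carbon, meets a water molecule. C5-H1 forms, N3-O1 forms, and O1-H1 breaks. For the names, partner A is `[H]/[N:3]=[NH+:2]/[CH-:5]N`, which bears N2, N3 and C5, and partner B is `[OH2:1]`, which bears O1 and H1. In the calculation, at the reactant end of the path the two partners lie side by side in one complex.

Reactant end of the path, transition state, product end: in that order, the named atoms' IAO charges, at B3LYP-D3(BJ)/def2-SVP, in e: C5 0.03, -0.09, -0.02; H1 0.32, 0.22, 0.11; O1 -0.73, -0.72, -0.49; N3 -0.60, -0.26, -0.16; N2 -0.04, -0.06, -0.31. C5 is the carbon drawn with the formal negative charge, between the amino group and the cationic nitrogen, and the largest shift toward negative charge among the named atoms on the way to the transition state is C5's: 0.12 e. N3 is the terminal nitrogen of the chain, drawn with one hydrogen and a double bond to its neighbour, and it is the atom that the water oxygen attacks; among the named atoms N3 has become more positive by 0.34 e on the way to the transition state, more than any other.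

Again reactant end, transition state, product end of the path: the Wiberg orders (IAO basis, at B3LYP-D3(BJ)/def2-SVP) of the bonds that change: C5-H1 0.00, 0.58, 0.93; N3-O1 0.04, 0.32, 0.93; O1-H1 0.88, 0.34, 0.01; C5-N2 1.47, 0.96, 0.97; N2-N3, whose computed orders are not given here, goes from double to single in the drawing. A synchronicity of 1 would mean that the bonds that form or break (C5-H1, N3-O1 and O1-H1) have all gone through the same share of their change in bond order at the transition state; it is 0.80, and the bonds that only change their order are not counted in it. The water molecule has to open its O1-H1 bond while the chain offers both of its ends, and to reach its shape at the transition state partner B needs 51.5 kcal/mol of electronic energy and partner A 32.0 kcal/mol at B3LYP-D3(BJ)/def2-SVP in the gas phase: the larger part of the distortion is partner B's. Against that cost we set what the two bent fragments give back across C5-H1 and N3-O1: the computed value is an electronic interaction energy of -43.3 kcal/mol between the two distorted partners at the transition state at B3LYP-D3(BJ)/def2-SVP in the gas phase. Reactant end of the path, transition state, product end: in that order, the sum of the Wiberg orders of the changing bonds that end at one atom: C5 (C5-H1 and C5-N2): 1.47, 1.54, 1.90, the transition state's neither the lowest nor the highest of the three by as much as 0.10.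

For the addition of water across the carbon and the terminal nitrogen, the calculation finds a barrier of 49.8 kcal/mol in electronic energy above the separated molecules at ωB97M-V/def2-TZVP//B3LYP-D3(BJ)/def2-SVP in the gas phase.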